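Start with the drawing. In the ring `C[c:6]1[n:1][cH:5][cH:7][n:2][n:10]1`, C6 carries the methyl group and sits between N1 and N10. C7 carries only a hydrogen, and its ring neighbours are C5 and N2. C6 and C7 face each other across the ring, joined on one side through N1 and C5 and on the other through N10 and N2. In the alkene `[CH2:11]=[CH:8]CCC`, C8 bears the propyl group and C11 is a bare methylene end. Two bonds form, C6-C8 and C7-C11, so a bridged bicycle closes. In the product N10-N2 and N1-C5 are drawn as double bonds, while C8-C11, C6-N10, N2-C7, C6-N1 and C5-C7 are drawn as single bonds.

From the structures one would expect the ring to act as the diene and the alkene as the dienophile in a cycloaddition. The forecaster reasoned that an alkene with no donor group would be a poor electronic match for the ring, and it expected a high barrier for that reason. The forecaster reasoned that the two unsubstituted atoms would overlap better and that C7-C11 would change before C6-C8. The methyl and propyl groups were expected to hold C6-C8 back. Alkyl groups should be too weak to support a zwitterion or a diradical, so the forecaster expected one transition state and no intermediate. The forecaster judged that the transition state would be central.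

Now the path. What follows is electronic energy at B3LYP-D3(BJ)/def2-SVP in the gas phase wherever nothing else is named, with each barrier counted from the complex of the two partners. By bond order is meant the Wiberg bond order in the IAO basis.

The two gaps to watch are C6-C8 and C7-C11, and on the climb at 4% of the stretch of the path in which the bonds change the electronic energy at B3LYP-D3(BJ)/def2-SVP in the gas phase is 10.3 kcal/mol above the complex of the two partners, with C6-C8 at 2.65 Å (bond order 0.05), C7-C11 at 2.59 Å (0.06).

Where does the saddle point lie? The transition state comes at 53% of the stretch of the path in which the bonds change. The climb to it comes out as a 22.5 kcal/mol barrier in electronic energy above the complex of the two partners at B3LYP-D3(BJ)/def2-SVP in the gas phase. Beside it stands a 24.6 kcal/mol barrier in electronic energy above the complex of the two partners at ωB97M-V/def2-TZVP//B3LYP-D3(BJ)/def2-SVP in the gas phase. The blind forecast of 28.0 kcal/mol for the barrier in electronic energy above the complex of the two partners at B3LYP-D3(BJ)/def2-SVP in the gas phase came out 5.5 kcal/mol too high. As for where the saddle point sits, the blind forecast that the transition state would be central holds: judged by how far the bond changes have come, the transition state is central.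

Beyond the saddle point the thing to look at is again the pair of new bonds. On the descent, at 74% of the stretch of the path in which the bonds change the electronic energy at B3LYP-D3(BJ)/def2-SVP in the gas phase is 15.4 kcal/mol above the complex of the two partners, with C6-C8 at 2.02 Å (bond order 0.62), C7-C11 at 1.83 Å (0.74).

Do the two new bonds change together or one after the other? C7-C11 reaches half of its change at 55% of the stretch of the path in which the bonds change, and C6-C8 reaches half of its change at 61% of that stretch. The blind forecast that C7-C11 would change before C6-C8 along the path has the numbers leaning in its favour: they put C7-C11 ahead, though not by enough on every measure for a firm call.

The overall shape of the path is the remaining item. The forecast that the path would run in one stage holds: the path has a single stage.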